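`N#Cc1ccc([C:9](c2ccc(C#N)cc2)=[O+:2][O-:7])cc1.[OH2:4]>>N#Cc1ccc([C:9](c2ccc(C#N)cc2)([O:2][OH:7])[OH:4])cc1`

`Clc1cccc([C:9](c2cccc(Cl)c2)=[O+:2][O-:7])c1.[OH2:4]>>Clc1cccc([C:9](c2cccc(Cl)c2)([O:2][OH:7])[OH:4])c1`

Taken from left to right as drawn, the one reaction is an addition of the O-H bond of a single water or alcohol molecule across a carbonyl oxide, computed in the gas phase and so is the other.

In both reactions the left-hand side holds one water molecule, with O4 bonded to H4, and one carbonyl oxide, whose carbon C9 is doubly bonded to O2, while O2 is singly bonded to the terminal oxygen O7. O2 carries a formal positive charge and O7 a formal negative charge. The right-hand side of each reaction holds one neutral molecule. In it C9 bears a hydroxy group through the new bond C9-O4, and O7 bears the former H4 through the new bond O7-H4, which makes the chain from C9 through O2 and O7 end in a hydroperoxy group. The bond O4-H4 is lost. C9-O2 drops to a single bond, and both formal charges are gone.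

The one group that is changed is the aryl group on C9. The 4-cyanophenyl member has two 4-cyanophenyl groups there, and the 3-chlorophenyl member has two 3-chlorophenyl groups. On the left-hand side as on the right-hand side, each ring is bonded through one ring carbon directly to C9, an atom whose bonds change. The substituents stand further off on these rings: in the 4-cyanophenyl member the cyano group is para to that ring carbon, and in the 3-chlorophenyl member the chlorine is meta to it.

Neither the kind of energy nor the medium changes: each number is an electronic reaction energy in the gas phase; reaction energies are ranked with their signs, the more negative being the lower, and not ranked at 1.0 kcal/mol or less apart; one definition serves both members: right-hand side less left-hand side, taken between the separate, relaxed molecules of the two sides; the four numbers rest on the structures optimised at B3LYP-D3(BJ)/def2-SVP. For the reaction energy at B3LYP-D3(BJ)/def2-SVP the calculation returns -42.7 kcal/mol for the 4-cyanophenyl member and -41.6 kcal/mol for the 3-chlorophenyl member: a difference of 1.1 kcal/mol, and the 4-cyanophenyl member lies lower. At ωB97M-V/def2-TZVP the 4-cyanophenyl member shows a reaction energy of -45.7 kcal/mol, the 3-chlorophenyl member one of -43.9 kcal/mol; the difference comes to 1.8 kcal/mol, and the lower value belongs to the 4-cyanophenyl member. On paper, the 3-chlorophenyl member's reaction forwards and the 4-cyanophenyl member's backwards add up to an exchange, whose energy is the 3-chlorophenyl member's reaction energy less the 4-cyanophenyl member's. Putting ωB97M-V/def2-TZVP in place of B3LYP-D3(BJ)/def2-SVP shifts the 4-cyanophenyl member's reaction energy by -3.0 kcal/mol and the 3-chlorophenyl member's by -2.3 kcal/mol; the difference reads +1.1 kcal/mol at B3LYP-D3(BJ)/def2-SVP and +1.8 kcal/mol at ωB97M-V/def2-TZVP and so changes by 0.7 kcal/mol. From 95 reactions of this class 132 pairs were formed and counted: signs aside, the median is 1.4 kcal/mol for a reaction energy's shift and 1.2 kcal/mol for a difference's change, and 1.9 kcal/mol bounds the change in eight pairs out of ten; of 87 pairs with a lower member at B3LYP-D3(BJ)/def2-SVP, that member is still the lower at ωB97M-V/def2-TZVP in 73, the other one in 1, and the call is too close in 13; this pair is part of that count. For one more pair from the class, take the difference as it stands at B3LYP-D3(BJ)/def2-SVP and use that value at ωB97M-V/def2-TZVP: eight pairs out of ten stay within 1.9 kcal/mol; the ranking is kept in 73 of 87 ranked pairs; the 1.2 kcal/mol of a difference compares with 1.4 kcal/mol for a reaction energy on its own: larger, though not double; the accuracy of either level is not what these counts test. This pair: a change of 0.7 kcal/mol in the difference, within the 1.9 kcal/mol that covers eight pairs in ten; at B3LYP-D3(BJ)/def2-SVP as at ωB97M-V/def2-TZVP, the lower reaction energy belongs to the 4-cyanophenyl member.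

How often such an estimate holds was counted on some computed cases of the class; for further cases it may hold less often.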